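What does this one step cost: `c1(nc2ccc(cc2s1)OC)-c1ccc(N/C=C\C(=O)c2ccc(c(OC[CH:1]=[CH2:6])[c:3]2)OC)c(c1)C>>n1c2c(cc(cc2)OC)sc1-c1ccc(N/C=C\C(c2[c:3]3[C@H:1]([CH2:6])COc3c(OC)cc2)=O)c(C)c1`?

Read the left side. C3 is the radical carbon of the aryl ring, with no hydrogen on it. One neighbour of C3 carries the ketone and the other carries the oxygen of the allyl ether. The methoxy group stands next to that oxygen-bearing carbon. The allyl group runs from the oxygen through a methylene to C1, the inner alkene carbon, and C6 is the terminal methylene. On the right side C1-C3 is a new bond, and C6-C1 drops to a single bond. Nothing breaks, and the unpaired electron now sits on C6, a methylene carbon attached to the new ring. This is a five-membered ring closure by an aryl radical on an allyl group. The rest of the molecule carries no bond drawn as changing.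

Two questions come next. How long is the new bond at the saddle point? And how much has the alkene changed there? The forming bond stands as C1-C3 at 2.27 Å at the saddle. Around the alkene, the computation gives C6-C1 of length 1.32 Å at the path's start and C6-C1 at 1.35 Å at the saddle point. In the closed ring, the optimised structure shows a C1-C3 distance of 1.53 Å at the end of the path and C6-C1 at 1.48 Å at the product end.

Now the height of the step, with the setting: gas-phase free energy (298 K and 1 atm, low modes after Grimme), with barriers counted from the starting minimum. A neural network potential named OrbMol v2 yielded the energies and coordinates. The climb comes out as a barrier of 3.9 kcal/mol. And where does the step finish? The calculation reports a -27.3 kcal/mol reaction energy between the two end minima. A single initial conformer underlies the barrier. The potential imitates ωB97M-V in def2-TZVPD.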